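`C[C:1]#[N+:2][C-:4](C)[C:3](C)=[O:8]>>C[c:1]1[n:2][c:4](C)[c:3](C)[o:8]1`

`CC(C)(C)[C-:4]([N+:2]#[C:1]C)[C:3](C)=[O:8]>>CC(C)(C)[c:4]1[n:2][c:1](C)[o:8][c:3]1C`

Taken from left to right as drawn, each of the two reactions is a ring closure of a C-acyl nitrile ylide to an oxazole.

The methyl member and the tert-butyl member share the same chain of labelled atoms, C1, N2, C4, C3 and O8, and the same change of bonds. On the left-hand side stands an open-chain ylide: C1 carries a triple bond to N2, N2 bears a formal positive charge, C4 bears a formal negative charge, and C3 is the carbonyl carbon of an acetyl group with O8 as its oxygen. On the right-hand side stands an oxazole, a neutral five-membered ring. The new bond is C1-O8, which joins the two ends of the chain. No bond between labelled atoms is gone. C3-O8 drops to a single bond, C4-C3 rises to a double bond, and C1-N2, a triple bond on the left-hand side, is a double bond on the right-hand side. The one group that is changed stands on C4: a methyl group in the methyl member, a tert-butyl group in the tert-butyl member. C4 is the formally negative carbon on the left-hand side and a ring carbon on the right-hand side, bonded to N2 and C3 on both. The group therefore sits on an atom whose bonds change, and C4 itself lies two bonds from C1 and two from O8.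

The structures of reactants and products were optimised once, at B3LYP-D3(BJ)/def2-SVP, and both levels use them; either member's reaction energy is a difference between the reactant and the product, each at its lowest located minimum: right-hand side less left-hand side; lower means further towards the negative; at 1.0 kcal/mol or less apart, two reaction energies are too close to call; neither the kind of energy nor the medium changes: each number is an electronic reaction energy in the gas phase.

The reaction energies at M06-2X/def2-TZVP are -50.8 kcal/mol (the methyl member) and -47.6 kcal/mol (the tert-butyl member): the methyl member is lower in reaction energy by 3.2 kcal/mol.

At ωB97M-V/def2-TZVP the reaction energy of the methyl member is -52.3 kcal/mol and that of the tert-butyl member -49.4 kcal/mol: a difference of 2.9 kcal/mol, and the methyl member lies lower.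

The difference, the tert-butyl member's reaction energy less the methyl member's, is itself a reaction energy: that of a formal exchange, the tert-butyl member's reaction run forwards and the methyl member's run backwards.

On going from M06-2X/def2-TZVP to ωB97M-V/def2-TZVP the reaction energy of the methyl member shifts by -1.5 kcal/mol, the one of the tert-butyl member by -1.8 kcal/mol; that takes the difference from +3.2 kcal/mol to +2.9 kcal/mol: a change of 0.3 kcal/mol.

The count for this class covers 40 pairs built from 41 reactions: a pair's difference changes by a median of 0.4 kcal/mol, against 1.4 kcal/mol for a reaction energy alone, both as sizes; in eight pairs out of ten the change is 1.1 kcal/mol or less; a lower member is named at M06-2X/def2-TZVP in 27 pairs; at ωB97M-V/def2-TZVP that member stays lower in 25, gives way in none, and the call is too close in 2; this pair is one of the pairs counted for the class.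

If a pair is a new one of this class, the difference at M06-2X/def2-TZVP is kept as the estimate at ωB97M-V/def2-TZVP, with 1.1 kcal/mol either way covering eight cases out of ten; the lower member stays the lower in 25 of 27 pairs that can be ranked; a difference changes by 0.4 kcal/mol in the median, a reaction energy on its own shifts by 1.4 kcal/mol: at least twice as much; the accuracy of either level is not what these counts test.

Held against that rule, this pair's difference changes by 0.3 kcal/mol, within the rule's 1.1 kcal/mol; and the methyl member keeps the lower reaction energy from M06-2X/def2-TZVP to ωB97M-V/def2-TZVP.

How often such an estimate holds was counted on some computed cases of the class; for further cases it may hold less often.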